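`O=[C:8]=[C:7](F)F.CC(=O)C(C)(C)[C:3]#[CH:2]`

Two fluorine atoms sit on C7 of the ketene `O=[C:8]=[C:7](F)F`, and its neighbour C8 carries the oxygen. The alkyne `[CH:2]#[C:3]C(C)(C)C(C)=O` has a hydrogen on C2, while C3 is joined to a carbon bearing two methyl groups and an acetyl group. The reaction as drawn is `O=[C:8]=[C:7](F)F.CC(=O)C(C)(C)[C:3]#[CH:2]>>CC(=O)C(C)(C)[C:3]1=[CH:2][C:8](=O)[C:7]1(F)F`. C7-C3 and C8-C2 are the new bonds, C2-C3 drops to a double bond, and C7-C8 drops to a single bond. As drawn, from left to right, this step is a [2+2] cycloaddition of a ketene with an alkyne to a cyclobutenone.

One saddle point lies between these two ends. How high is it, in the barest count? Energies are given in electronic energy at ωB97M-V/def2-TZVP//B3LYP-D3(BJ)/def2-SVP in the gas phase and a barrier is counted from the separated molecules, unless something else is named. The calculation places the step at a barrier of 5.5 kcal/mol at ωB97M-V/def2-TZVP//B3LYP-D3(BJ)/def2-SVP in the gas phase, in electronic energy, above the separated molecules.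

What does zero-point energy do to that value? The corrected count comes out as a barrier of 6.2 kcal/mol at ωB97M-V/def2-TZVP//B3LYP-D3(BJ)/def2-SVP in the gas phase, in electronic energy with zero-point energy, above the separated molecules. For the shift itself, going from electronic energy to electronic energy with zero-point energy at B3LYP-D3(BJ)/def2-SVP in the gas phase moves the barrier, counted from the separated molecules, by 0.7 kcal/mol: the two values count as about the same.

Does enthalpy move it any further? The step now carries a barrier of 5.8 kcal/mol at ωB97M-V/def2-TZVP//B3LYP-D3(BJ)/def2-SVP in the gas phase, in enthalpy, above the separated molecules. Seen as a shift, going from electronic energy to enthalpy at B3LYP-D3(BJ)/def2-SVP in the gas phase moves the barrier, counted from the separated molecules, by 0.3 kcal/mol: the two values count as about the same.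

And free energy? Here the saddle point stands at a barrier of 18.7 kcal/mol at ωB97M-V/def2-TZVP//B3LYP-D3(BJ)/def2-SVP in the gas phase, in free energy (harmonic, 1 atm), above the separated molecules. As a shift, going from electronic energy to free energy (harmonic, 1 atm) at B3LYP-D3(BJ)/def2-SVP in the gas phase raises the barrier, counted from the separated molecules, by 13.2 kcal/mol.

How much hangs on the treatment of the low modes? The computed value with that treatment is a barrier of 19.4 kcal/mol at ωB97M-V/def2-TZVP//B3LYP-D3(BJ)/def2-SVP in the gas phase, in free energy (low modes after Grimme, 1 atm), above the separated molecules.

Which standard state is meant? The standard state of a dissolved species is the reference concentration at which its free energy is counted. On that footing the step has a barrier of 17.6 kcal/mol at ωB97M-V/def2-TZVP//B3LYP-D3(BJ)/def2-SVP in the gas phase, in free energy (low modes after Grimme, 1 M), above the separated molecules. Its harmonic companion is a barrier of 16.8 kcal/mol at ωB97M-V/def2-TZVP//B3LYP-D3(BJ)/def2-SVP in the gas phase, in free energy (harmonic, 1 M), above the separated molecules.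

From where is the count begun? Every value so far starts from the two molecules apart. The other starting point is the minimum at the reactant end of the path, where the partners sit as a complex. From that minimum the step has a barrier of 9.5 kcal/mol at ωB97M-V/def2-TZVP//B3LYP-D3(BJ)/def2-SVP in the gas phase, in electronic energy, above the complex of the two partners. Counted from the complex of the two partners the barrier in electronic energy at B3LYP-D3(BJ)/def2-SVP in the gas phase is 6.7 kcal/mol higher than counted from the separated molecules. Keep basis-set superposition in mind: with a double-zeta basis, partners that sit close use each other's basis functions, so the complex and the saddle point both come out a few kcal/mol too low relative to the separated molecules.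

Where does the step lead? The path has a reaction energy of -69.7 kcal/mol at ωB97M-V/def2-TZVP//B3LYP-D3(BJ)/def2-SVP in the gas phase, in electronic energy, between the minima at the two ends of the path. The step shows a reaction energy of -69.0 kcal/mol at B3LYP-D3(BJ)/def2-SVP in the gas phase, in electronic energy, between the minima at the two ends of the path.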